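Which bonds have to be made and broken in `CC(C)[C@@H:5](C1CCC1)[C:8](=O)[N:7]=[N+:3]=[N-:6]>>CC(C)[C@@H:5](C1CCC1)[N:7]=[C:8]=O.[N:3]#[N:6]`?

C5-N7 is the new bond, while C5-C8 breaks and N7-N3 breaks. The step drawn here, read from left to right, is a Curtius rearrangement.

Start with the molecule on the left, `CC(C)[C@H:5]([C:8](=O)[N:7]=[N+:3]=[N-:6])C1CCC1`, an acyl azide. Its carbonyl carbon, C8, has three neighbours: the oxygen, C5 and N7. N7 is the start of a chain of three nitrogens, N7, N3 and N6, in which N3 has a formal plus charge and N6 a formal minus charge. C5 bears a hydrogen, an isopropyl group and a cyclobutyl ring.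

Two molecules stand on the right. One, `CC(C)[C@H:5]([N:7]=[C:8]=O)C1CCC1`, is an isocyanate, and the other, `[N:3]#[N:6]`, is dinitrogen, made of N3 and N6. No atom on the right has a formal charge. C8 now has two neighbours, N7 and the oxygen. N7 also has two neighbours on each side: C8 and N3 on the left, C5 and C8 on the right. C8-N7 rises to a double bond, drawn single on the left. N3-N6 is drawn double on the left and triple on the right.

The comparison is of electronic energies in the gas phase; the geometries come from B3LYP-D3(BJ)/def2-SVP and stay the same at both levels; reaction energies are differences between the separate, relaxed molecules of the two sides. This step's reaction energy is -45.7 kcal/mol at B3LYP-D3(BJ)/def2-SVP and -54.9 kcal/mol at ωB97M-V/def2-TZVP; the shift is -9.2 kcal/mol. Over 224 counted steps of this class, the same change of level shifts the reaction energy by -9.1 kcal/mol in the median, by -9.6 kcal/mol to -8.6 kcal/mol in eight of ten; among those counted, this step lies inside that span. For a further step in this class, take 9.1 kcal/mol off the value at B3LYP-D3(BJ)/def2-SVP, and the result estimates that step's reaction energy at ωB97M-V/def2-TZVP, allowing 0.5 kcal/mol, that span's farthest reach from its median; what the margin covers is the shift's spread among the counted steps, not the error of either level. Worked on this step, -45.7 kcal/mol less 9.1 kcal/mol makes -54.8 kcal/mol; the calculation at ωB97M-V/def2-TZVP has -54.9 kcal/mol; the difference, 0.1 kcal/mol, is inside the margin.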